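How do I work through this step, bond by bond: `c1ccc([CH:8]=[N+:9]=[N-:3])cc1.FC(F)(F)[C:7]#[N:4]>>FC(F)(F)[C:7]1=[N:4][N:3]=[N:9][C@@H:8]1c1ccccc1`?

Two bonds form, C8-C7 and N3-N4. C8-N9 drops to a single bond, and the triple bond C7-N4 becomes a double bond. The product holds a five-membered ring of two carbons and three nitrogens. Look next at what sits on the reacting atoms: C8 carries a phenyl ring and a hydrogen, and C7 carries the trifluoromethyl group.

The step drawn here, read from left to right, is a 1,3-dipolar cycloaddition of a diazo compound to a nitrile.

To keep the two molecules apart by name: partner A is `[N-:3]=[N+:9]=[CH:8]c1ccccc1`, which bears N3, C8 and N9, and partner B is `[N:4]#[C:7]C(F)(F)F`, which bears N4 and C7.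

That leaves several questions open. How far has each new bond come at the transition state? Which partner gives electrons to the other? What does it cost to bend each partner into shape? How high is the barrier, and where does the step end?

Take the geometry of the transition state, where the reacting atoms form a ring of five atoms. The optimised structure has 2.00 Å for C8-C7 and 2.35 Å for N3-N4 at the transition state. In the product, the same atom pairs stand at a C8-C7 distance of 1.50 Å at the product end of the path and an N3-N4 distance of 1.48 Å.

Distances alone leave the progress of each bond open, and here a definition comes in: the bond orders are of Wiberg's kind, in the IAO basis and the charges are IAO charges, at B3LYP-D3(BJ)/def2-SVP. The new bonds stand at a bond order of 0.42 for C8-C7 at the transition state and a bond order of 0.25 for N3-N4. C8-C7 stands at 43% of its change in bond order, and N3-N4 stands at 25% of its change in bond order. Which of the two new bonds has come further? At the transition state, N3-N4 is less advanced than C8-C7. Across the whole structure, the two forming bonds have made 34% of their change in bond order on average at the transition state, and this is an early transition state. As for the shape of the path, the path runs in one stage.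

Now the electrons: which way do they move? Partner A has given up 0.26 e of charge at the transition state, and partner B has taken up 0.26 e of charge at the transition state. The frontier orbitals stand beside that: the gap from the HOMO of partner A to the LUMO of partner B at B3LYP-D3(BJ)/def2-SVP, 4.7 eV, is smaller than the gap from the HOMO of partner B to the LUMO of partner A at B3LYP-D3(BJ)/def2-SVP, 9.0 eV.

Energies come in at this point, and the level is ωB97M-V/def2-TZVP//B3LYP-D3(BJ)/def2-SVP in the gas phase and the energies are given in electronic energy, unless something else is named; a barrier is counted from the separated molecules. Bending each partner into shape has its price: the electronic distortion energy of partner B at B3LYP-D3(BJ)/def2-SVP in the gas phase, 12.9 kcal/mol, is smaller than that of partner A, 19.3 kcal/mol. Against that stands an electronic interaction energy of -23.9 kcal/mol between the two distorted partners at the transition state at B3LYP-D3(BJ)/def2-SVP in the gas phase.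

How high is the climb? The calculation gives a barrier in electronic energy above the separated molecules at ωB97M-V/def2-TZVP//B3LYP-D3(BJ)/def2-SVP in the gas phase that comes to 11.4 kcal/mol. And where does the step end? Its end lies at a reaction energy in electronic energy between the separate, relaxed molecules of the two sides at ωB97M-V/def2-TZVP//B3LYP-D3(BJ)/def2-SVP in the gas phase that comes to -19.4 kcal/mol.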